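The forecaster thought at once of two partners joining end to end to close a ring in one go. Let us put the molecules on the board before we go on with that reasoning. Partner A is `[CH:4]#[N+:2][O-:3]`, which bears N2, O3 and C4, and partner B is `[CH2:6]=[C:5](OC(C)=O)C(=O)OC`, which bears C5 and C6. The whole change, with labels, is `[CH:4]#[N+:2][O-:3].COC(=O)[C:5](OC(C)=O)=[CH2:6]>>COC(=O)[C@:5]1(OC(C)=O)[CH:4]=[N:2][O:3][CH2:6]1`. Reading the drawing, C4-C5 forms and O3-C6 forms, and the product carries a five-membered ring made of C4, N2, O3, C6 and C5. C5 bears the ester group and the acetoxy group. C6 is a plain methylene end.

Now the reasoning. The forecaster argued that no bond in either partner would be given up entirely, so the climb should be small. The forecaster reasoned that the two groups on C5 pull electrons away, and that the ester group should pull the empty orbital of the alkene down. It reasoned that this orbital would have its largest lobe on C6, and that the dipole would give mainly through its oxygen end. The contact of O3 with C6 was therefore expected to be the shorter of the two at the saddle point. The forecaster thought that C5 would be the less inviting place for C4, so the C4-C5 distance was expected to stay longer. The forecaster judged that the reaction should release a good deal of energy, and that the saddle point should therefore come early, with both new bonds still long.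

We turn to the optimised saddle point, where the reacting atoms form a ring of five atoms, with the carbonyl group of the methyl ester s-cis to the C5-C6 double bond. We start with the carbon-carbon contact, and the structure has C4-C5 at 2.25 Å at the transition state. On that distance, the forecast of 2.35 Å for C4-C5 came out 0.10 Å too long, which counts as a hit. For scale, the finished ring shows C4-C5 at 1.51 Å at the product end of the path. Next we look across the ring at the oxygen end, where we find O3-C6 at 2.16 Å at the transition state. The forecast of 2.15 Å for O3-C6 came out 0.01 Å too short, which counts as a hit. In the finished ring the same contact stands as O3-C6 at 1.44 Å at the product end of the path.

How much bonding do these distances carry? A word on definitions: the charges are IAO charges and the bond orders are of Wiberg's kind, in the IAO basis, at B3LYP-D3(BJ)/def2-SVP. With that settled, the bond order of C4-C5 at the transition state, 0.29, and that of O3-C6, 0.30, are about the same. Counted as progress, on average the two forming bonds stand at 31% of their change in bond order at the transition state. The old multiple bonds can be read at the same point: the alkene shows a C5-C6 bond order of 1.52, and the dipole shows a C4-N2 bond order of 2.17. As for the place of the saddle point on the path, the blind forecast that the transition state would be early holds: the saddle point is early.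

Where does the motion at the top go? The vibrational analysis has a single imaginary frequency of 455i cm-1, and of the stretching of the two forming bonds in the imaginary mode, C4-C5 makes up 66%.

Now we need energies, and the convention comes with them: energies are given in electronic energy at ωB97M-V/def2-TZVP//B3LYP-D3(BJ)/def2-SVP in the gas phase, unless something else is named, and a barrier is counted from the separated molecules. We ask what each partner pays to reach its shape at the saddle point, and the 20.1 kcal/mol of electronic energy to distort partner A, the 8.9 kcal/mol of electronic energy to distort partner B and the electronic interaction energy of -18.1 kcal/mol between them add up to the barrier of 10.9 kcal/mol in electronic energy above the separated molecules at B3LYP-D3(BJ)/def2-SVP in the gas phase. The frontier orbitals can be set beside this: the gap from the HOMO of partner A to the LUMO of partner B at B3LYP-D3(BJ)/def2-SVP, 6.1 eV, is smaller than the gap from the HOMO of partner B to the LUMO of partner A at B3LYP-D3(BJ)/def2-SVP, 7.9 eV. The energy of the whole change comes out as a -46.8 kcal/mol reaction energy in electronic energy between the separate, relaxed molecules of the two sides at ωB97M-V/def2-TZVP//B3LYP-D3(BJ)/def2-SVP in the gas phase. That leaves the height of the climb itself, for which the calculation gives a barrier in electronic energy above the separated molecules at ωB97M-V/def2-TZVP//B3LYP-D3(BJ)/def2-SVP in the gas phase that comes to 15.2 kcal/mol. Against this number, the blind forecast of 10.0 kcal/mol for the barrier in electronic energy above the separated molecules at ωB97M-V/def2-TZVP//B3LYP-D3(BJ)/def2-SVP in the gas phase came out 5.2 kcal/mol too low.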